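`[N-:1]=[N+:4]=[O:7].COC[CH:2]=[C:5](C)C>>COC[C@@H:2]1[O:7][N:4]=[N:1][C:5]1(C)C`

`[N-:1]=[N+:4]=[O:7].CC(C)(C)O[CH:2]=[C:5](C)C>>CC(C)(C)O[C@@H:2]1[O:7][N:4]=[N:1][C:5]1(C)C`

As drawn, from left to right, either reaction is a 1,3-dipolar cycloaddition of nitrous oxide to an alkene.

Single change between the two: the group on C2 of the alkene. The methoxymethyl member has a methoxymethyl group there, bound to C2 through its methylene carbon, then the ether oxygen, then a methyl. The tert-butoxy member has a tert-butoxy group there, bound to C2 through its oxygen, and that oxygen carries a tert-butyl group. C2 gains a bond in the reaction, so the changed group sits directly on a reacting atom.

Everything else is common to both. C2 also has one hydrogen; C5, the other alkene carbon, has two methyl groups and no hydrogen. The partner is nitrous oxide, the three-atom chain N1, N4, O7, drawn with a negative charge on N1 and a positive charge on N4. Two bonds form: O7-C2 and N1-C5. The oxygen end joins the carbon with the changed group, and the terminal nitrogen joins the carbon with the two methyls. C2-C5, double in the alkene, drops to a single bond, and O7-N4 drops to a single bond. N1-N4 is drawn double on both sides. No bond breaks as drawn. Each product is a neutral ring of five atoms, running C2, O7, N4, N1, C5; C5 keeps its two methyl groups, and C2 keeps its hydrogen and its member's group.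

All barriers here come from one level, B3LYP-D3(BJ)/def2-SVP, in the gas phase; either member's barrier starts from the separated molecules; no lower barrier is named where the two lie within 1.0 kcal/mol; both kinds of energy rest on the geometries computed at B3LYP-D3(BJ)/def2-SVP, and the harmonic frequencies are computed there too; 298.15 K and 1 atm, ideal gas, are the conditions of the free energies; from two separated molecules a barrier in free energy also counts the free motion that is lost when the two move as one at the saddle point, which the electronic energy leaves out.

In electronic energy the barrier is 23.5 kcal/mol for the methoxymethyl member and 19.5 kcal/mol for the tert-butoxy member, a gap of 4.0 kcal/mol with the tert-butoxy member as the lower.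

The methoxymethyl member's barrier stands at 36.1 kcal/mol and the tert-butoxy member's at 32.2 kcal/mol in free energy: the two lie 3.9 kcal/mol apart, and the tert-butoxy member has the lower barrier.

With the change of the kind of energy the methoxymethyl member's barrier moves by +12.6 kcal/mol and the tert-butoxy member's by +12.7 kcal/mol; the tert-butoxy member's barrier less the methoxymethyl member's makes a gap of -4.0 kcal/mol before the change and of -3.9 kcal/mol after, a move of 0.1 kcal/mol.

Over 214 counted pairs, made of 201 reactions of this class, by size, the median move is 12.1 kcal/mol for a barrier and 0.3 kcal/mol for a gap, and eight gaps of ten move by 0.7 kcal/mol or less; 120 of the pairs have a gap that is called in electronic energy: in free energy the order is kept in 103 of these, turned round in none and too close to call in 17; this pair is one of those counted.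

Turning to a further pair of the class, the estimate of the gap in free energy is the gap in electronic energy, to within 0.7 kcal/mol in eight cases of ten; the barriers themselves move at least twice as far: 12.1 kcal/mol in the median against 0.3 kcal/mol; none of these numbers says how accurate the harmonic treatment is.

This pair's gap moves by 0.1 kcal/mol, within the allowance of 0.7 kcal/mol; the order of the two holds, with the tert-butoxy member the lower in electronic energy as in free energy.

How often such an estimate holds was counted on some computed cases of the class; for further cases it may hold less often.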